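What do the drawn structures say before any energy is known? The diene `[CH2:9]=[CH:7][CH:4]=[CH2:2]` carries nothing but hydrogen on its four carbons, with C2 and C9 as its methylene ends. The other molecule, `CO[C:8]1=[CH:3]CCC1=O`, is a ring of five atoms that contains the C8-C3 double bond. C8 bears a methoxy group and is joined to the ketone carbon, and C3 bears one hydrogen and a ring methylene group. In the product `CO[C@@:8]12[CH2:9][CH:7]=[CH:4][CH2:2][C@@H:3]1CCC2=O`, C9-C8 forms and C2-C3 forms. C9-C7 drops to a single bond, C4-C2 drops to a single bond, C8-C3 drops to a single bond, and C7-C4 rises to a double bond. At the transition state the reacting atoms form a ring of six atoms, and its shape is endo.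

How high should the climb be? The forecaster reasoned that the carbonyl group would ease the addition compared with a plain alkene. It thought that the methoxy group on C8 would push electron density back into the double bond and undo that help. The diene was expected to pay a small price for reaching its cisoid form. The forecaster concluded that the barrier should lie close to that of the parent reaction of a diene with a simple alkene. For the reaction energy, the forecaster argued that trading two pi bonds for two sigma bonds should release much energy, and that the quaternary centre and the ring fusion would trim the gain somewhat.

A barrier means nothing until its convention is fixed: barriers are counted from the separated molecules; unless something else is named they are given in electronic energy, in the gas phase, at ωB97M-V/def2-TZVP//B3LYP-D3(BJ)/def2-SVP. Under that convention the saddle point stands for a 21.1 kcal/mol barrier in electronic energy above the separated molecules at ωB97M-V/def2-TZVP//B3LYP-D3(BJ)/def2-SVP in the gas phase. On this height, the blind forecast of 20.0 kcal/mol for the barrier in electronic energy above the separated molecules at ωB97M-V/def2-TZVP//B3LYP-D3(BJ)/def2-SVP in the gas phase was 1.1 kcal/mol too low, which counts as a hit. The other side of the step comes out as a -39.3 kcal/mol reaction energy in electronic energy between the separate, relaxed molecules of the two sides at ωB97M-V/def2-TZVP//B3LYP-D3(BJ)/def2-SVP in the gas phase. The blind forecast of -39.0 kcal/mol for the reaction energy in electronic energy between the separate, relaxed molecules of the two sides at ωB97M-V/def2-TZVP//B3LYP-D3(BJ)/def2-SVP in the gas phase was 0.3 kcal/mol too high, which counts as a hit.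

Does the same saddle point keep one number when only the level changes? In the calculation, with the saddle point and the minima on both sides kept as optimised at B3LYP-D3(BJ)/def2-SVP, the barrier in electronic energy above the separated molecules in the gas phase comes to 12.0 kcal/mol at B3LYP-D3(BJ)/def2-SVP, 12.0 kcal/mol at B3LYP-D3(BJ)/6-31G(d), 15.3 kcal/mol at M06-2X/6-31G(d), 21.1 kcal/mol at ωB97X-D/def2-TZVP and 21.1 kcal/mol at ωB97M-V/def2-TZVP. Each can be set against the geometry's own level. With another basis set, in electronic energy in the gas phase, the change from B3LYP-D3(BJ)/def2-SVP to B3LYP-D3(BJ)/6-31G(d)//B3LYP-D3(BJ)/def2-SVP moves the barrier, counted from the separated molecules, by 0.0 kcal/mol, which counts as about the same. With another functional, in electronic energy in the gas phase, the change from B3LYP-D3(BJ)/def2-SVP to M06-2X/6-31G(d)//B3LYP-D3(BJ)/def2-SVP raises the barrier, counted from the separated molecules, by 3.3 kcal/mol. Next, in electronic energy in the gas phase, the change from B3LYP-D3(BJ)/def2-SVP to ωB97X-D/def2-TZVP//B3LYP-D3(BJ)/def2-SVP raises the barrier, counted from the separated molecules, by 9.1 kcal/mol.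

What does a surrounding medium do? For toluene, going from the gas phase to a conductor-like polarizable continuum model of toluene at B3LYP-D3(BJ)/def2-SVP, in electronic energy, raises the barrier, counted from the separated molecules, by 1.4 kcal/mol, and going from the gas phase to the SMD (solvation model based on density) continuum model of toluene at B3LYP-D3(BJ)/def2-SVP, in electronic energy, raises the barrier, counted from the separated molecules, by 1.7 kcal/mol. For acetonitrile, going from the gas phase to a conductor-like polarizable continuum model of acetonitrile at B3LYP-D3(BJ)/def2-SVP, in electronic energy, raises the barrier, counted from the separated molecules, by 2.7 kcal/mol, and going from the gas phase to the SMD (solvation model based on density) continuum model of acetonitrile at B3LYP-D3(BJ)/def2-SVP, in electronic energy, raises the barrier, counted from the separated molecules, by 2.6 kcal/mol.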